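Start with the ring of six reacting atoms at the saddle point of this step, `Br[c:4]1o[cH:5][cH:7][cH:2]1.O=C/[CH:9]=[CH:1]/c1ccco1>>O=C[C@H:9]1[C@@:4]2(Br)O[C@H:5]([CH:7]=[CH:2]2)[C@@H:1]1c1ccco1`: C4, C2, C7, C5, C1 and C9. The step drawn here, read from left to right, is a Diels-Alder reaction.

Now read the structures with me. In the first molecule, C4 carries the bromine, and the ring oxygen joins C4 to C5. In the second, C9 carries the formyl group and C1 carries a furan ring. What has to change? C4-C9 forms and C5-C1 forms: those are the two new bonds. C9-C1 drops to a single bond, C4-C2 and C7-C5 each drop to a single bond, and C2-C7 rises to a double bond. What do you get? A new six-membered carbon ring, with the oxygen as a bridge between C4 and C5 and the bromine still on C4.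

This saddle point is exo, with the formyl group s-cis to the reacting C9-C1 double bond. It was optimised at B3LYP-D3(BJ)/def2-SVP, and so were the minima on both sides. Every other level you meet today is a single point on those geometries.

So here are your open questions. How high is the barrier at the level of the geometry? What reaction energy goes with it? And what number stands at each other level?

Unless something else is named, barriers are counted from the separated molecules and given in electronic energy, in the gas phase, at B3LYP-D3(BJ)/def2-SVP. For the saddle point, the calculation arrives at a barrier of 20.5 kcal/mol above the separated molecules, in electronic energy at B3LYP-D3(BJ)/def2-SVP in the gas phase. The step as a whole comes with a -2.8 kcal/mol reaction energy between the separate, relaxed molecules of the two sides, in electronic energy at B3LYP-D3(BJ)/def2-SVP in the gas phase.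

Now keep the geometries and change the level. Take M06-2X/6-31G(d) next. What stands there? Single points on those geometries yield a barrier of 19.5 kcal/mol above the separated molecules, in electronic energy at M06-2X/6-31G(d)//B3LYP-D3(BJ)/def2-SVP in the gas phase. For the whole step you read a -10.4 kcal/mol reaction energy between the separate, relaxed molecules of the two sides, in electronic energy at M06-2X/6-31G(d)//B3LYP-D3(BJ)/def2-SVP in the gas phase. How far is that from where you began? Going from B3LYP-D3(BJ)/def2-SVP to M06-2X/6-31G(d)//B3LYP-D3(BJ)/def2-SVP, in electronic energy in the gas phase, moves the barrier, counted from the separated molecules, by 1.0 kcal/mol: the two values count as about the same.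

Then take ωB97M-V/def2-TZVP, on the same geometries. Here you find a barrier of 21.9 kcal/mol above the separated molecules, in electronic energy at ωB97M-V/def2-TZVP//B3LYP-D3(BJ)/def2-SVP in the gas phase. The whole step comes with a -9.8 kcal/mol reaction energy between the separate, relaxed molecules of the two sides, in electronic energy at ωB97M-V/def2-TZVP//B3LYP-D3(BJ)/def2-SVP in the gas phase. And the distance from your starting number? Going from B3LYP-D3(BJ)/def2-SVP to ωB97M-V/def2-TZVP//B3LYP-D3(BJ)/def2-SVP, in electronic energy in the gas phase, raises the barrier, counted from the separated molecules, by 1.4 kcal/mol.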